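`CCC[C:3]#[N+:7][S-:9].c1cc([C:1]#[CH:8])co1>>CCC[c:3]1[n:7][s:9][cH:8][c:1]1-c1ccoc1`

`COC(=O)C[C:3]#[N+:7][S-:9].c1cc([C:1]#[CH:8])co1>>COC(=O)C[c:3]1[n:7][s:9][cH:8][c:1]1-c1ccoc1`

Taken from left to right as drawn, each of the two reactions is a 1,3-dipolar cycloaddition of a nitrile sulfide to an alkyne.

The single change between the two structures lies in the group on C3: a propyl group in the propyl member, a (methoxycarbonyl)methyl group in the (methoxycarbonyl)methyl member. On the left-hand side of each reaction stand two separate molecules. One is the nitrile sulfide, a chain of C3, N7 and S9 with a triple bond between C3 and N7, a formal positive charge on N7 and a formal negative charge on S9. The other is the alkyne, whose triple bond joins C1 and C8; C1 carries a furan ring and C8 a hydrogen atom. The right-hand side of each reaction is one molecule, with a new five-membered ring bonded to the furan ring. The atoms of the new ring are C3, N7, S9, C8 and C1. Two bonds form: C3-C1 and S9-C8. C3-N7 and C1-C8, triple on the left, are ring bonds on the right, and the formal charges of N7 and S9 have no counterpart there. The changed group is bonded to C3 on both sides, so it sits on an atom whose bonds change: at the carbon end of the nitrile sulfide on the left, on a ring carbon between N7 and C1 on the right. In the (methoxycarbonyl)methyl member, a methylene carbon separates the ester group from C3.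

Two reaction energies within 1.0 kcal/mol of each other are too close to call; otherwise the more negative one is named as the lower; the level B3LYP-D3(BJ)/def2-SVP and electronic energy are common to the four reaction energies; reactants and products keep their gas-phase structures, and the solvent model is applied to these in a single-point calculation; both reaction energies are defined alike: the difference between the separate, relaxed molecules of the two sides, with the left-hand side subtracted.

In the gas phase the reaction energy of the propyl member is -78.9 kcal/mol and that of the (methoxycarbonyl)methyl member -84.0 kcal/mol: the (methoxycarbonyl)methyl member is lower in reaction energy by 5.1 kcal/mol.

In a conductor-like polarizable continuum model of acetonitrile the propyl member shows a reaction energy of -73.9 kcal/mol, the (methoxycarbonyl)methyl member one of -78.1 kcal/mol; the difference comes to 4.2 kcal/mol, and the lower value belongs to the (methoxycarbonyl)methyl member.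

The difference, the (methoxycarbonyl)methyl member's reaction energy less the propyl member's, is itself a reaction energy: that of a formal exchange, the (methoxycarbonyl)methyl member's reaction run forwards and the propyl member's run backwards.

The shifts from the gas phase to the conductor-like model of acetonitrile are +5.0 kcal/mol (the propyl member) and +5.9 kcal/mol (the (methoxycarbonyl)methyl member); that takes the difference from -5.1 kcal/mol to -4.2 kcal/mol: a change of 0.9 kcal/mol.

For 434 counted pairs from 325 reactions of the class, a reaction energy shifts by 3.4 kcal/mol in the median, a difference by 0.4 kcal/mol (sizes only); eight in ten differences change by 0.9 kcal/mol at most; for the 229 pairs that can be ranked in the gas phase, the ranking in the conductor-like model of acetonitrile is the same in 196, reversed in 6 and too close to call in 27; this pair was itself counted for the class.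

For one more pair from the class, estimate the difference in the conductor-like model of acetonitrile by the one in the gas phase; eight times out of ten the two lie within 0.9 kcal/mol; in 196 of the 229 ranked pairs the lower member stays the same; for a single reaction energy the median shift is 3.4 kcal/mol: at least twice a difference's 0.4 kcal/mol; the accuracy of the continuum model is not what these counts test.

Held against that rule, this pair's difference changes by 0.9 kcal/mol, within the rule's 0.9 kcal/mol; the (methoxycarbonyl)methyl member stays the lower member, in the gas phase and in the conductor-like model of acetonitrile.

How often such an estimate holds was counted on some computed cases of the class; for further cases it may hold less often.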